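What sits on the reacting atoms? The drawing is the place to begin: `CS/[CH:8]=[CH:1]/[CH:5]=[CH2:3].FC[CH:6]=[O:2]>>CS[C@H:8]1[CH:1]=[CH:5][CH2:3][C@@H:6](CF)[O:2]1`. In the diene `[CH2:3]=[CH:5]/[CH:1]=[CH:8]/SC`, the sulfur of a methylthio group stands directly on C8, while the opposite terminus, C3, is a bare methylene end. C1 and C5, between them, carry hydrogen alone. In `[O:2]=[CH:6]CF`, the carbonyl carbon C6 bears one hydrogen and a fluoromethyl group, which places the fluorine on the carbon next to C6. O2 carries no substituent.

As drawn, from left to right, this step is a hetero-Diels-Alder reaction of a diene with a heterodienophile.

What must change to reach `CS[C@H:8]1[CH:1]=[CH:5][CH2:3][C@@H:6](CF)[O:2]1`? C3-C6 forms and C8-O2 forms. C5-C1 rises to a double bond, while C3-C5, C1-C8 and C6-O2 each drop to a single bond. Reading round the drawn product from O2 gives C8, C1, C5, C3 and C6, so the ring holds six atoms.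

The drawing stops there, and a careful reader has to ask where the energies come from. The saddle point and the minima on both sides were optimised at B3LYP-D3(BJ)/def2-SVP. At the saddle point, the reacting atoms form a ring of six atoms, and the shape is endo. Each of the other levels is a single point on those geometries. What, then, does a change of level do to the barrier? In which direction does each shift go, and by how much? And how high is the barrier at each level?

Unless the sentence names something else, read every energy as electronic energy at B3LYP-D3(BJ)/def2-SVP in the gas phase and every barrier as measured from the separated molecules.

The shifts come before the barriers, beginning with M06-2X/6-311+G(d,p): in electronic energy in the gas phase, the change from B3LYP-D3(BJ)/def2-SVP to M06-2X/6-311+G(d,p)//B3LYP-D3(BJ)/def2-SVP raises the barrier, counted from the separated molecules, by 4.2 kcal/mol. Does a second single point give the same shift? For ωB97X-D/6-311+G(d,p), in electronic energy in the gas phase, the change from B3LYP-D3(BJ)/def2-SVP to ωB97X-D/6-311+G(d,p)//B3LYP-D3(BJ)/def2-SVP raises the barrier, counted from the separated molecules, by 5.1 kcal/mol. One level remains, ωB97X-D/def2-SVP, and here in electronic energy in the gas phase, the change from B3LYP-D3(BJ)/def2-SVP to ωB97X-D/def2-SVP//B3LYP-D3(BJ)/def2-SVP raises the barrier, counted from the separated molecules, by 3.7 kcal/mol.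

A shift is only a difference, so the heights themselves still have to be stated. The reference value is a barrier of 10.7 kcal/mol in electronic energy above the separated molecules at B3LYP-D3(BJ)/def2-SVP in the gas phase. Next comes a barrier of 14.9 kcal/mol in electronic energy above the separated molecules at M06-2X/6-311+G(d,p)//B3LYP-D3(BJ)/def2-SVP in the gas phase. The following single point brings a barrier of 15.8 kcal/mol in electronic energy above the separated molecules at ωB97X-D/6-311+G(d,p)//B3LYP-D3(BJ)/def2-SVP in the gas phase. The remaining one brings a barrier of 14.4 kcal/mol in electronic energy above the separated molecules at ωB97X-D/def2-SVP//B3LYP-D3(BJ)/def2-SVP in the gas phase.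

The barrier describes only the way up to the saddle point. What separates the two sides of the step, and how does that number read at each level? The calculation starts from a reaction energy that comes to -30.8 kcal/mol in electronic energy between the separate, relaxed molecules of the two sides at B3LYP-D3(BJ)/def2-SVP in the gas phase. Next stands a reaction energy that comes to -32.6 kcal/mol in electronic energy between the separate, relaxed molecules of the two sides at M06-2X/6-311+G(d,p)//B3LYP-D3(BJ)/def2-SVP in the gas phase. After it comes a reaction energy that comes to -29.7 kcal/mol in electronic energy between the separate, relaxed molecules of the two sides at ωB97X-D/6-311+G(d,p)//B3LYP-D3(BJ)/def2-SVP in the gas phase. The series closes with a reaction energy that comes to -35.7 kcal/mol in electronic energy between the separate, relaxed molecules of the two sides at ωB97X-D/def2-SVP//B3LYP-D3(BJ)/def2-SVP in the gas phase.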